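The forecaster's first thought on seeing the structures would be to trace the chain of atoms that links the two reacting ends. The change in question is `CC(C)C/[CH:1]=[CH:2]/[O:8][CH2:5][C:6]#[CH:9]>>CC(C)C[C@@H:1]([CH:9]=[C:6]=[CH2:5])[CH:2]=[O:8]`. The step drawn here, read from left to right, is a propargyl Claisen-type [3,3]-sigmatropic rearrangement to an allene.

What is bonded to what? In the reactant an isobutyl chain stands on C1, and C1 is double-bonded to C2. C2 carries O8, and O8 leads through the methylene carbon C5 to C6, which is triple-bonded to the terminal carbon C9. C1-C9 forms and O8-C5 breaks. C2-O8 rises to a double bond, and C1-C2 drops to a single bond. C5-C6 rises to a double bond, and C6-C9 drops to a double bond, which leaves an allene over C9, C6 and C5.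

How high should the climb be? The forecaster judged the isobutyl chain to be a plain alkyl group that would give the new bond no electronic help. The forecaster reasoned that turning an alkyne into an allene would cost some stability. The net change should be exothermic, and the allene would make it less so than in the all-alkene analogue. The forecaster concluded that the barrier would sit a little above that of a plain aliphatic ether rearrangement.

What should the partial bonds look like? The forecaster expected the forming C1-C9 bond to be long at the transition state. The forecaster also expected the breaking O8-C5 bond to be clearly stretched there.

Where should the transition state lie? The forecaster assumed that both partial bonds would be caught midway, and it concluded that the transition state would be central between reactant and product.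

What does the optimised structure have at the forming bond? The path ends with C1-C9 measuring 1.52 Å at the product end of the path, while its saddle point has C1-C9 measuring 2.16 Å at the transition state. The forecast of 2.25 Å for C1-C9 came out 0.09 Å too long, which counts as a hit.

And at the bond being cut? The path starts from O8-C5 measuring 1.41 Å at the reactant end of the path and reaches O8-C5 measuring 1.76 Å at the transition state. The forecast of 1.95 Å for O8-C5 came out 0.19 Å too long.

How far have the bonds come? By bond order is meant the Wiberg bond order in the IAO basis, by charge the IAO charge, at B3LYP-D3(BJ)/def2-SVP. The calculation shows a bond order of 0.35 for C1-C9 at the transition state and a bond order of 0.55 for O8-C5. Across C1, C2 and O8 stand a bond order of 1.47 for C1-C2 and a bond order of 1.34 for C2-O8. Across C5, C6 and C9 stand a bond order of 1.34 for C5-C6 and a bond order of 2.43 for C6-C9. C1-C9 has covered 35% of the way to its product bond order, and O8-C5 has covered 43% of the way to its product bond order. The two forming and breaking bonds have made 39% of their change in bond order on average. The blind forecast that the transition state would be central does not hold: this is an early transition state.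

How does charge move at the bond being cut? The path starts with O8 with a charge of -0.33 e at the reactant end of the path and stands at O8 with a charge of -0.39 e at the transition state. Its partner atom starts as C5 with a charge of -0.05 e at the reactant end of the path and stands at C5 with a charge of -0.11 e at the transition state.

That leaves the energy of the step. Energies are given in electronic energy at PBE0-D3(BJ)/def2-TZVP//B3LYP-D3(BJ)/def2-SVP in the gas phase, unless something else is named, and a barrier is counted from the reactant at its lowest located minimum. The balance of the step is a reaction energy in electronic energy between the separate, relaxed molecules of the two sides at PBE0-D3(BJ)/def2-TZVP//B3LYP-D3(BJ)/def2-SVP in the gas phase that comes to -23.3 kcal/mol. For the climb the calculation arrives at a barrier of 27.0 kcal/mol in electronic energy above the reactant at its lowest located minimum at PBE0-D3(BJ)/def2-TZVP//B3LYP-D3(BJ)/def2-SVP in the gas phase. The blind forecast of 31.0 kcal/mol for the barrier in electronic energy above the reactant at its lowest located minimum at PBE0-D3(BJ)/def2-TZVP//B3LYP-D3(BJ)/def2-SVP in the gas phase came out 4.0 kcal/mol too high.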